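The question is along what path the step `C[CH:9]=[O:7].C[CH2:2][CH:1](C)N>>C/[CH:2]=[C:1](/C)N.C[CH2:9][OH:7]` runs and what height its saddle point reaches.

The answer starts from the structures. In the aldehyde `C[CH:9]=[O:7]`, C9 carries a methyl group and one hydrogen and is joined to O7 by a double bond. In the amine `C[CH2:2][CH:1](C)N`, C1 carries a methyl group, an amino group and H1. Next to it stands C2, which carries a methyl group, a second hydrogen and H2. The amino group therefore sits on the carbon that gives up H1, and the carbon that gives up H2 bears only a methyl group besides its hydrogens. The bonds of the methyl groups and the amino group stand among none of those that must change.

Comparing the two sides of the reaction, two bonds must form: C9-H2 and O7-H1. Two must break: H2-C2 and H1-C1. C1-C2 rises to a double bond, and C9-O7 drops to a single bond. The products are `C/[CH:2]=[C:1](/C)N`, with the amino group on its double bond, and `C[CH2:9][OH:7]`. H2 travels from C2 to C9, and H1 travels from C1 to O7. The atoms C1, C2, H2, C9, O7 and H1 form a ring of six atoms at the transition state.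

From these structures alone, the forecaster reasoned that breaking two carbon-hydrogen bonds in one step should be costly, mistakenly taking both as unactivated, though H1-C1 is α to the amino nitrogen. On that premise, the barrier should be high for a thermal transfer between such bonds. The forecaster expected the product side to lie above the starting side. It reasoned that the transition state should be late. Both bonds to carbon should then be substantially broken and the new bonds largely made. The forecaster expected H2 to arrive at C9 sooner than H1 at O7. It argued that C9 should be the site that most needs a partner. It reasoned that O7 would become strongly basic only after C9 had started to pyramidalise. The difference should still be moderate, and the path would then descend from the single transition state in one continuous stage.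

For the numbers that follow, barriers are counted from the complex of the two partners; unless something else is named they are given in electronic energy, in the gas phase, at B3LYP-D3(BJ)/def2-SVP. Bond orders are Wiberg bond orders in the IAO basis.

Look first at the four bonds to H2 and H1 on the reactant side of the saddle point: the two that must form and the two that must break. 26% into the stretch of the path in which the bonds change, the electronic energy at B3LYP-D3(BJ)/def2-SVP in the gas phase stands at 25.3 kcal/mol above the complex of the two partners; C9-H2 is 1.78 Å long (bond order 0.08), O7-H1 is 1.58 Å long (0.10), H2-C2 is 1.11 Å long (0.87), H1-C1 is 1.09 Å long (0.82).

Where on the path does the saddle point stand? The transition state comes at 60% of the stretch of the path in which the bonds change. Its height is the quantity the question asks for. The calculation gives the step a 46.7 kcal/mol barrier in electronic energy above the complex of the two partners at B3LYP-D3(BJ)/def2-SVP in the gas phase. Beside it stands a 54.7 kcal/mol barrier in electronic energy above the complex of the two partners at ωB97M-V/def2-TZVP//B3LYP-D3(BJ)/def2-SVP in the gas phase. The blind forecast of 42.0 kcal/mol for the barrier in electronic energy above the complex of the two partners at B3LYP-D3(BJ)/def2-SVP in the gas phase lies 4.7 kcal/mol under the calculated value. On the place of the saddle point, the blind forecast that the transition state would be late does not hold: judged by how far the bond changes have come, the transition state is central.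

Do the bonds change together or one after the other? The forecast that C9-H2 would change before O7-H1 along the path does not hold: along the path O7-H1 and C9-H2 change together. Along the path H1-C1 and H2-C2 change together. And how do the bonds stand against each other at the saddle point? O7-H1 and C9-H2 are about equally far along at the transition state. H1-C1 and C9-H2 are about equally far along at the transition state.

Where do the midpoints of the two bonds that form lie? C9-H2 is half changed at 60% of the stretch of the path in which the bonds change, and O7-H1 is half changed at 59% of that stretch. And those of the two bonds that break? H2-C2 is half changed at 59% of that stretch, and H1-C1 is half changed at 59% of that stretch.

The same four bonds are to be read once more on the product side of the saddle point. 99% into the stretch of the path in which the bonds change, the electronic energy at B3LYP-D3(BJ)/def2-SVP in the gas phase stands at 19.2 kcal/mol above the complex of the two partners; C9-H2 is 1.11 Å long (bond order 0.89), O7-H1 is 0.98 Å long (0.80), H2-C2 is 1.85 Å long (0.06), H1-C1 is 1.79 Å long (0.07). At 99% of that stretch the path is not yet at its end: the energy there lies 17.3 kcal/mol above the minimum at the product end of the path. The step has a reaction energy in electronic energy between the minima at the two ends of the path at B3LYP-D3(BJ)/def2-SVP in the gas phase that comes to 1.9 kcal/mol.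

How many stages does the path have? The blind forecast that the path would run in one stage holds: the path has a single stage.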